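How big is the gap between the two computed barriers of this step, and what do I allow for on a next step of its class?

Good question, and it starts with the bonds in `FC(F)(F)OC[C:6]#[CH:1].Cl[B:3](Cl)[Cl:2]>>FC(F)(F)OC/[C:6](=[CH:1]/[B:3](Cl)Cl)[Cl:2]`: C1-B3 and C6-Cl2 have to be made, and B3-Cl2 has to be broken. As drawn, from left to right, this step is a haloboration of an alkyne, boron and the halogen adding to one side over four centres.

The alkyne `[CH:1]#[C:6]COC(F)(F)F` is terminal: C1 carries a hydrogen, and C6 carries a methylene group, whose oxygen bears the trifluoromethyl group. The other molecule, `Cl[B:3](Cl)[Cl:2]`, is boron trichloride: B3 is bonded to three chlorine atoms, and Cl2 is one of them. In the product `FC(F)(F)OC/[C:6]([Cl:2])=[CH:1]/[B:3](Cl)Cl`, C1 bears the hydrogen and a boron with two chlorines, C6 bears Cl2 and the methylene group, and C1-C6, drawn triple in the alkyne, is drawn double. B3 and Cl2 stand cis across that double bond.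

Gas phase, electronic energies, barriers from the separated molecules; the geometries come from B3LYP-D3(BJ)/def2-SVP. From B3LYP-D3(BJ)/def2-SVP to ωB97M-V/def2-TZVP this step's barrier goes from 13.9 kcal/mol to 17.9 kcal/mol: by +4.0 kcal/mol. In its class, 53 steps computed alike, the same change comes to +4.2 kcal/mol in the median and to between +2.6 kcal/mol and +4.9 kcal/mol in eight of ten: this step lies inside that span. In eight of ten or more of these steps the class's median, added to the barrier at B3LYP-D3(BJ)/def2-SVP, gave the barrier at ωB97M-V/def2-TZVP to within 1.6 kcal/mol: on a next step of the class computed alike allow for that much. Taken as it is, this step's barrier at B3LYP-D3(BJ)/def2-SVP misses the one at ωB97M-V/def2-TZVP by 4.0 kcal/mol; the sum with the median, 18.1 kcal/mol, is 0.2 kcal/mol off, within the allowance. This step belongs to the 53 steps counted.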